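Two bonds have to be made in `C[N+:2](=[CH2:7])[N-:4]C(=O)C(F)(F)F.[CH:1]#[CH:3]>>C[N:2]1[CH2:7][CH:1]=[CH:3][N:4]1C(=O)C(F)(F)F`: C7-C1 and N4-C3, and neither exists on the left side. No bond is broken outright. C7-N2 drops to a single bond. C1-C3, a triple bond in ethyne, stands as a double bond in the product.

Take the larger partner atom by atom. Its reacting part is a chain of three heavy atoms: C7, a methylene end, is double-bonded to N2, and N2 is joined to N4 by a single bond. N2 bears a methyl group and a formal positive charge; N4 bears a trifluoroacetyl group and a formal negative charge. The other partner is ethyne, whose two carbon atoms, C1 and C3, each carry one hydrogen.

Which atoms meet which? The labels answer that: C7 meets C1, and N4 meets C3. Each end of the chain thus takes one carbon of ethyne, so a ring closes. Counted in the product as drawn, the ring holds N2, C7, C1, C3 and N4, five atoms in all. The bond between the two nitrogen atoms stays in place, and it is the one ring bond that joins two heteroatoms. C7 keeps its two hydrogens and now stands as a ring methylene between N2 and C1. C1 and C3 keep their hydrogens and carry the one double bond of the ring. Both formal charges are gone in the product, where N2 and N4 are neutral nitrogen atoms with their methyl and trifluoroacetyl groups still attached. Every heavy atom on the left stands in the product, and no hydrogen changes place.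

Each number in a solvent rests on single points at the gas-phase geometries, in electronic energy at B3LYP-D3(BJ)/def2-SVP, and is set against the gas phase; the barrier is counted from the complex of the two partners; up to 0.5 kcal/mol counts as about the same. The calculation finds a barrier of 12.2 kcal/mol in the gas phase. For acetonitrile, the conductor-like model raises the barrier by 1.0 kcal/mol; SMD leaves it unchanged to the tenth of a kcal/mol: the second counts as about the same as in the gas phase. For toluene, the conductor-like model raises the barrier by 0.6 kcal/mol; SMD lowers it by 0.4 kcal/mol: the second counts as about the same as in the gas phase. Acetonitrile and toluene leave the barrier about where the other does, 0.4 kcal/mol apart, both in the conductor-like model. Charges are IAO charges. The labelled atoms are N2, N4, C7, C1 and C3 as drawn: C7-C1 and N4-C3 form at them, C7-N2 drops to a single bond, and C1-C3 is a triple bond on the left and a double bond on the right. At the transition state the labelled atoms bear 0.19 e less charge, signs aside, than at the reactant end of the path. In every 100 steps computed alike whose labelled atoms bear over 0.10 e less charge, signs aside, at the transition state, acetonitrile in the conductor-like model lowers the barrier in 31, raises it in 33 and leaves it about the same in 36: this step belongs to the 33 with the higher barrier; in SMD acetonitrile leaves this step's barrier about the same.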